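What the forecaster could see were the two drawn structures, the list of bonds that change, and the level and medium of the calculation; what it could not see was any number. The reactant is `[OH:3][N:8]=[C:6]1CNC1`, a four-membered ring whose carbon C6 carries a double bond to N8, with N8 bonded to O3 and O3 bearing H3. The product is `[O-:3][NH:8][C+:6]1CNC1`, drawn with a positive charge on C6 and a negative charge on O3, and with the former H3 now on N8. Written with its labels the step is `C1NC[C:6]1=[N:8][OH:3]>>C1NC[C+:6]1[NH:8][O-:3]`. Between the two drawings N8-H3 forms and O3-H3 breaks. O3 and N8 are bonded to each other on both sides, so the reacting atoms H3, O3 and N8 form a ring of three atoms at the transition state.

From this the forecaster reasoned toward a barrier. It pictured H3 bridging O3 and N8 while the two heavy atoms stay bonded. The forecaster argued that the hydrogen would have to move along an arc nearly perpendicular to the lone-pair directions, and that the orbitals on oxygen and nitrogen would overlap poorly with it when both must engage it. With no second molecule at hand to relay the proton, it expected this to be among the most demanding kinds of tautomerisation. The barrier should therefore exceed the reaction enthalpy by a wide margin, in the forecaster's view.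

On geometry, the forecaster expected both bonds to H3 to be stretched beyond normal lengths at the saddle point. It guessed that the bond to O3 would be the somewhat longer of the two. The forecaster judged the bridge to be close to symmetric, and it concluded that the transition state would be central.

The geometry comes before the energies. The calculation gives an O3-H3 distance of 0.96 Å in the reactant as the data set optimised it and an N8-H3 distance of 1.03 Å in the product as the data set optimised it; these are the two ordinary bonds to H3. At the saddle point it gives lengths of 1.12 Å for N8-H3 and 1.29 Å for O3-H3 at the transition state.

The bond orders describe the same picture in another way, and the bond orders are of Wiberg's kind, in the IAO basis and the charges are IAO charges, at B3LYP-D3(BJ)/def2-SVP on the data set's geometries. The calculation gives N8-H3 with a bond order of 0.55 at the transition state and O3-H3 with a bond order of 0.27. On how much of its change each has made: N8-H3 has made 64% of its change in bond order, and O3-H3 has made 74% of its change in bond order. For the pair, on average the two forming and breaking bonds stand at 69% of their change in bond order. For the third bond on the list of changes, the calculation gives N8-C6 with a bond order of 1.72. The charges on the three-membered ring can be set side by side as well: the calculation gives -0.42 e on O3 in the reactant as the data set optimised it and -0.55 e on O3 at the transition state. For the hydrogen it gives 0.37 e on H3 in the reactant as the data set optimised it and 0.39 e on H3 at the transition state.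

Now the energies, for which a convention is needed: what follows is enthalpy at ωB97X-D3/def2-TZVP in the gas phase wherever nothing else is named, with each barrier counted from the reactant as the data set optimised it. The energies at ωB97X-D3/def2-TZVP are those of the data set of Grambow, Pattanaik and Green; the set checked that the motion of the imaginary mode fits the bonds that change and reports no path followed down from the saddle point; bond orders, charges and any energy named at B3LYP-D3(BJ)/def2-SVP are ours, on the data set's geometries. The calculation gives a barrier of 54.4 kcal/mol in enthalpy at ωB97X-D3/def2-TZVP in the gas phase (above the reactant as the data set optimised it). Between the two sides it gives a reaction energy of 13.5 kcal/mol in enthalpy at ωB97X-D3/def2-TZVP in the gas phase (between the two sides as the data set optimised them). For the way back it gives a reverse barrier of 40.9 kcal/mol in enthalpy at ωB97X-D3/def2-TZVP in the gas phase (above the product as the data set optimised it).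

The verdicts can then be taken item by item. On the height of the barrier, the blind forecast of 57.0 kcal/mol for the barrier in enthalpy at ωB97X-D3/def2-TZVP in the gas phase (above the reactant as the data set optimised it) came out 2.6 kcal/mol too high. On the new bond to nitrogen, the blind forecast of 1.23 Å for N8-H3 at the transition state came out 0.11 Å too long, which counts as a hit. On the bond to oxygen, the forecast of 1.30 Å for O3-H3 came out 0.01 Å too long, which counts as a hit. On the character of the saddle point, the blind forecast that the transition state would be central does not hold: the saddle point is late.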